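`[CH3:8][OH:7].COC[C:6](CC(C)C)=[O:1]>>[CH2:8]=[O:7].COC[C@H:6](CC(C)C)[OH:1]`

`[CH3:8][OH:7].COC[C:6](c1ccc(C(F)(F)F)cc1)=[O:1]>>[CH2:8]=[O:7].COC[C@@H:6](c1ccc(C(F)(F)F)cc1)[OH:1]`

As drawn, from left to right, either reaction is an uncatalysed transfer of two hydrogens from an alcohol to a carbonyl group.

What stays the same in both reactions is the alcohol, the reacting core of the ketone and the set of bonds that change. The alcohol is methanol, whose carbon C8 carries the hydrogen H8 and whose oxygen O7 carries the hydrogen H7. The other partner is in each case a ketone with C6 as its carbonyl carbon and O1 as its carbonyl oxygen, and a methoxymethyl group stands on C6 in both. Two bonds form, H8-C6 and H7-O1, and two break, H8-C8 and O7-H7. As drawn, C8-O7 rises to a double bond and C6-O1 drops to a single bond.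

The one group that is changed is the remaining substituent on C6, so it sits directly on an atom that gains a bond. The isobutyl member has an isobutyl group there, joined to C6 through its methylene carbon. The 4-(trifluoromethyl)phenyl member has a 4-(trifluoromethyl)phenyl group there, joined to C6 through a ring carbon, and its trifluoromethyl group stands at the para position of that ring.

Each reaction gives formaldehyde, built from C8 and O7, and a secondary alcohol. In that alcohol, C6 carries the former H8, the methoxymethyl group and the varied group, and O1 carries the former H7. C6 is drawn as a stereocentre in each alcohol.

A barrier means, for both members, the height above the separated molecules; gaps of 1.0 kcal/mol or less are left uncalled; all barriers here come from one level, B3LYP-D3(BJ)/def2-SVP, in the gas phase; no structure is optimised anew for the other kind of energy: geometries and harmonic frequencies are those of B3LYP-D3(BJ)/def2-SVP; for the free energies every molecule counts as an ideal gas at 1 atm and 298.15 K; the free energy, unlike the electronic energy, counts that two separate molecules give up free motion to reach one saddle point.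

In electronic energy, the isobutyl member has a barrier of 22.3 kcal/mol and the 4-(trifluoromethyl)phenyl member one of 23.6 kcal/mol: the isobutyl member has the lower barrier, by 1.3 kcal/mol.

The isobutyl member's barrier stands at 32.2 kcal/mol and the 4-(trifluoromethyl)phenyl member's at 32.7 kcal/mol in free energy: 0.5 kcal/mol apart, and so too close to call.

The barriers move by +9.9 kcal/mol for the isobutyl member and by +9.1 kcal/mol for the 4-(trifluoromethyl)phenyl member between electronic energy and free energy; the gap between the two, counted as the 4-(trifluoromethyl)phenyl member's barrier less the isobutyl member's, changes from +1.3 kcal/mol to +0.5 kcal/mol, by 0.8 kcal/mol.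

Among 251 counted pairs that 227 reactions of the class form, a barrier's move has a median size of 9.8 kcal/mol, a gap's move one of 0.5 kcal/mol, and eight of ten gaps move by no more than 0.9 kcal/mol; 135 of the pairs have a gap that is called in electronic energy: in free energy the order is kept in 109 of these, turned round in none and too close to call in 26; this pair is one of those counted.

With a further pair of the class in view, the gap in electronic energy carries over to free energy as it is, within 0.9 kcal/mol in eight cases of ten; a single barrier is another matter: its median move, 9.8 kcal/mol, is at least twice the gap's, 0.5 kcal/mol; none of these numbers says how accurate the harmonic treatment is.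

Worked on this pair: a move of 0.8 kcal/mol, within the allowance of 0.9 kcal/mol; and the order that is called in electronic energy cannot be called in free energy.

How often such an estimate holds was counted on some computed cases of the class; for further cases it may hold less often.

Outside that comparison, on the same geometries, the more reliable ωB97M-V/def2-TZVP gives electronic barriers of 31.3 kcal/mol for the isobutyl member and 32.2 kcal/mol for the 4-(trifluoromethyl)phenyl member.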